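`[CH:1]#[N+:3][NH-:5].CC(C)C[C:7]#[CH:9]>>CC(C)C[c:7]1[cH:1][n:3][nH:5][cH:9]1`

`[CH:1]#[N+:3][NH-:5].Fc1c(F)c(F)c([C:7]#[CH:9])c(F)c1F>>Fc1c(F)c(F)c(-[c:7]2[cH:1][n:3][nH:5][cH:9]2)c(F)c1F`

Each of the two reactions drawn here, read from left to right, is a 1,3-dipolar cycloaddition of a nitrile imine to an alkyne.

The single change between the two structures is the group on C7 of the alkyne: the isobutyl member carries an isobutyl group there, joined through its methylene carbon, and the pentafluorophenyl member carries a pentafluorophenyl group, a ring of six carbons with fluorine on five of them, joined through the sixth. The nitrile imine is identical in both reactions. It is a chain of three atoms: C1, which bears a hydrogen, is drawn with a triple bond to N3, which carries the formal positive charge, and N3 is joined by a single bond to N5, which bears a hydrogen and the formal negative charge. In each alkyne, C7 and C9 are joined by a triple bond, and C9 is the terminal carbon, with one hydrogen. Two new bonds form in each reaction: C1-C7 joins the carbon end of the nitrile imine to the alkyne carbon that holds the changed group, and N5-C9 joins its nitrogen end to the terminal carbon. The changed group thus sits directly on an atom that takes part in a new bond. No bond is drawn as breaking; the triple bonds C1-N3 and C7-C9 become bonds of the new ring. Each product is a pyrazole, a ring of five atoms running C1, N3, N5, C9, C7, with the hydrogen kept on N5 and the changed group on C7, between C1 and C9.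

For either member a barrier is the height above the separated molecules; no structure is optimised anew in the solvent model: the geometries are the gas-phase ones; a gap is called only where it is larger than 1.0 kcal/mol; the kind of energy and the level stay the same throughout: electronic energy, at B3LYP-D3(BJ)/def2-SVP.

In the gas phase one finds a barrier of 7.8 kcal/mol for the isobutyl member and of 5.2 kcal/mol for the pentafluorophenyl member, a gap of 2.6 kcal/mol with the pentafluorophenyl member as the lower.

In a conductor-like polarizable continuum model of toluene, the isobutyl member has a barrier of 9.1 kcal/mol and the pentafluorophenyl member one of 6.4 kcal/mol; the pentafluorophenyl member's is the lower by 2.7 kcal/mol.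

Going from the gas phase to the conductor-like model of toluene, the barrier of the isobutyl member moves by +1.3 kcal/mol, that of the pentafluorophenyl member by +1.2 kcal/mol; the gap, the pentafluorophenyl member's barrier less the isobutyl member's, goes from -2.6 kcal/mol to -2.7 kcal/mol: a move of 0.1 kcal/mol.

Across 107 counted pairs of 111 reactions in this class, barriers move by 1.2 kcal/mol in the median, gaps by 0.2 kcal/mol, each taken without its sign; in eight of ten pairs the gap moves by 0.4 kcal/mol at most; 50 of the pairs have a gap that is called in the gas phase: in the conductor-like model of toluene the order is kept in 47 of these, turned round in none and too close to call in 3; this pair is one of those counted.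

Where a further pair of the class comes in, the gap in the conductor-like model of toluene is estimated as the gap in the gas phase, plus or minus 0.4 kcal/mol in eight cases of ten; against a gap's 0.2 kcal/mol, a barrier's own median move is 1.2 kcal/mol: twice as much or more; how true the continuum model is lies outside these numbers.

The gap of this pair moves by 0.1 kcal/mol, which lies within the 0.4 kcal/mol that covers eight cases of ten; the pentafluorophenyl member has the lower barrier in the gas phase and in the conductor-like model of toluene alike: the order holds.

How often such an estimate holds was counted on some computed cases of the class; for further cases it may hold less often.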